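The bonds that change come first, and the step reads as follows. `[Pd+:5]<-1(<-[P:4](C)(CC[P:1]1(C)C)C)[CH2:2][CH2:3]c1cn(c([nH]c1=O)=O)[C@@H]1O[C@H](COC(C)=O)CC1>>[PdH+:5]<-1<-2(<-[P:4](C)(CC[P:1]1(C)C)C)<-[CH2:2]=[CH:3]2c1cn(c([nH]c1=O)=O)[C@@H]1O[C@H](COC(=O)C)CC1` In the drawing Pd5-H3 forms while C3-H3 breaks; C3 joins Pd5 as part of the bound alkene. The step is the loss of a beta hydrogen from a cationic palladium alkyl to the metal. C3 carries the uracil ring through a ring carbon, and a ring nitrogen of the uracil holds the sugar, whose side chain ends in an acetate. OrbMol v2 (a neural network potential) gave coordinates and energies. At the start Pd5 carries bis(dimethylphosphino)ethane. The drawing leaves it out, but at the start H3 and C3 are already held by Pd5, an agostic contact. The complex is a cation with one charge, treated without a counterion. At the start C2 stands across Pd5 from P4, at the end the former H3 from P1; forms with the ligands rearranged were not computed.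

The blind forecast saw the drawing, the type of step and a note on the start, and no number. The forecaster read the start as already far along the path, with the empty site of a square-planar cationic palladium alkyl filled by the stretched C3-H3 bond, so that only a short slide of H3 onto Pd5 was needed, with no ligand lost. The chelating diphosphine struck the forecaster as a strong, compact donor that made Pd5 rich enough to feed the emerging C2-C3 double bond and carry a true hydride, though H3 ending opposite P1, itself a strong donor, looked costly. The uracil ring on C3 was expected to stabilise the new double bond a little while making the alkene bulkier and a poorer ligand at that end, and the sugar and acetate were set aside as remote spectators. The forecaster therefore anticipated a low barrier and a slightly uphill end, with the agostic form remaining marginally preferred. The saddle was placed fairly late, as breaking the agostic bond was the main event, with Pd5-H3 only slightly longer than a finished hydride bond and C3-H3 clearly broken but still in contact.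

The calculation now answers that forecast, energies first. OrbMol v2 imitates ωB97M-V/def2-TZVPD; a small network trained at this level on like steps corrected the electronic energies. Electronic energies hold no zero-point energy, while a hydrogen moves in this step. Barriers start from the starting form, in gas-phase electronic energy, save where noted. The path passes through a saddle point 4.4 kcal/mol above the start in electronic energy. The barrier is that of a single initial conformer. For the barrier in electronic energy the forecast came to 5.5 kcal/mol, 1.1 kcal/mol too high. Counted from the start, the final form is 1.6 kcal/mol higher in electronic energy. The guess for the end minus the start in electronic energy, 3.0 kcal/mol, lay 1.4 kcal/mol too high. The same saddle point carries a barrier that comes to 3.0 kcal/mol in free energy (298 K, one atmosphere, low modes treated after Grimme). In free energy at 298 K the end lies at 1.5 kcal/mol against the start. The correction enters the electronic energy only, and the thermal terms are the potential's own. In one direction, forward or back, the barrier lies near the method's error.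

The distances test where the forecast placed the saddle point. At the start C3-H3 is 1.18 Å, at the transition state 1.69 Å. The guess for C3-H3 in the transition structure, 1.52 Å, came out 0.17 Å too short. Pd5-H3 is 1.59 Å at the transition state and 1.58 Å at the end. The forecast of 1.61 Å for Pd5-H3 at the transition state proved 0.02 Å too long. The angle C3-H3-Pd5 passes from 87° in the transition state to 69° at the end. The frame around H3 moves as well. Pd5-C3 goes from 2.30 Å at the start to 2.26 Å at the saddle point. At the saddle point C2-C3 is 1.41 Å; it is 1.50 Å at the start and 1.37 Å at the end. At the start Pd5-C2 is 2.04 Å, at the transition state 2.15 Å, at the end 2.27 Å. Pd5-P1 passes from 2.24 Å at the start to 2.32 Å at the saddle point and to 2.35 Å at the end. At the start Pd5-P4 is 2.34 Å, at the saddle point 2.28 Å, at the end 2.24 Å.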